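`O=[C:6]=[CH:1]F.CC(C)(C)C[CH:9]=[O:8]>>CC(C)(C)C[C@@H:9]1[C@H:1](F)[C:6](=O)[O:8]1`

`C[CH:1]=[C:6]=O.CC(C)(C)C[CH:9]=[O:8]>>CC(C)(C)C[C@H:9]1[C@@H:1](C)[C:6](=O)[O:8]1`

One class holds both reactions shown: taken from left to right as drawn, either one is a [2+2] cycloaddition of a ketene with a carbonyl compound to a beta-lactone.

One substituent separates the two reactions: the fluoro member has a fluorine atom on C1 where the methyl member has a methyl group. On the left-hand side of each reaction stand two molecules, a ketene and an aldehyde. In the ketene, C1 is the terminal carbon, doubly bonded to C6, which also carries a doubly bonded oxygen. The two members share the aldehyde: its carbonyl carbon C9 is doubly bonded to O8 and carries a hydrogen and a methylene group that ends in a tert-butyl group. On the right-hand side stands one molecule, with a four-membered ring of C1, C6, O8 and C9. The new bonds are C1-C9 and C6-O8, which form in both reactions. C1-C6 drops to a single bond, and C9-O8 drops to a single bond as well. The changed group stands directly on C1, an atom whose bonds change: on the left-hand side on the terminal ketene carbon, on the right-hand side on the ring carbon bonded to C6 and C9.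

Right-hand side less left-hand side, taken between the separate, relaxed molecules of the two sides: that is either member's reaction energy; which member has the lower, that is the more negative, reaction energy is said only for differences above 1.0 kcal/mol; only the kind of energy changes; level and medium stay B3LYP-D3(BJ)/def2-SVP and the gas phase; neither kind of energy has structures of its own: structures and harmonic frequencies are those of B3LYP-D3(BJ)/def2-SVP; each free energy is that of ideal gases at 1 atm and 298.15 K; two molecules end as one in both reactions: translation and rotation are given up for vibration, a loss of entropy that the free energy counts and the electronic energy does not.

The fluoro member's reaction energy in electronic energy amounts to -44.3 kcal/mol, the methyl member's to -34.1 kcal/mol: the fluoro member is lower in reaction energy by 10.2 kcal/mol.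

For the reaction energy in free energy the calculation returns -26.6 kcal/mol for the fluoro member and -15.7 kcal/mol for the methyl member: a difference of 10.9 kcal/mol, and the fluoro member lies lower.

The difference, the methyl member's reaction energy less the fluoro member's, is itself a reaction energy: that of a formal exchange, the methyl member's reaction run forwards and the fluoro member's run backwards.

Between electronic energy and free energy the shifts in reaction energy are +17.7 kcal/mol for the fluoro member, +18.4 kcal/mol for the methyl member; with its sign, the difference is +10.2 kcal/mol before and +10.9 kcal/mol after the change, 0.7 kcal/mol apart.

From 357 reactions of this class 461 pairs were formed and counted: this change of the kind of energy shifts a reaction energy by 18.1 kcal/mol and the difference within a pair by 0.3 kcal/mol, median sizes; in eight pairs out of ten the difference changes by at most 0.7 kcal/mol; ranking is possible in electronic energy for 393 pairs: in free energy the ranking comes out the same in 378, opposite in none, too close to call in 15; this pair was itself counted.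

In the case of one more pair from this class, estimate the difference in free energy by the one in electronic energy; eight times out of ten the two lie within 0.7 kcal/mol; in 378 of the 393 ranked pairs the lower member stays the same; the 0.3 kcal/mol of a difference compares with 18.1 kcal/mol for a reaction energy on its own: at least double; the counts compare one setting with the other and give no verdict on the harmonic treatment.

This pair's own difference changes by 0.7 kcal/mol between the two settings, within the rule's 0.7 kcal/mol; and the fluoro member keeps the lower reaction energy from electronic energy to free energy.

How often such an estimate holds was counted on some computed cases of the class; for further cases it may hold less often.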